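Which bonds have to be made and broken in `CCC/[CH:6]=[N+:1]1/CCC(=O)[N-:2]1.C[N:9]=[CH2:3]>>CCC[C@H:6]1[N:1]2CCC(=O)[N:2]2[N:9](C)[CH2:3]1`? Two bonds form, C6-C3 and N2-N9. C6-N1 drops to a single bond, and C3-N9 drops to a single bond.

What do the two partners bring to those bonds? On the left, N1 carries the formal positive charge, N2 carries the formal negative charge, and C6 bears the propyl chain. That partner holds one five-membered ring with a carbonyl group in it, and the carbonyl carbon is bonded to N2. In the other partner, C3 is the methylene end and N9 bears the methyl group. The product has no formal charges, and it holds two five-membered rings that share a nitrogen-nitrogen bond.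

As drawn, from left to right, this step is a 1,3-dipolar cycloaddition of an azomethine imine to an imine. This way round is one of two ways in which these two partners could add; calculation alone does not settle which way such partners take in an experiment.

Where was the saddle point located? The saddle point and the minima on both sides were optimised at B3LYP-D3(BJ)/def2-SVP in the gas phase, and the transition state has the endo shape. Every other level below is a single point on those geometries.

How high is the barrier at the geometry's own level, and what is the energy balance of the step? The setting, unless another is named: electronic energy, B3LYP-D3(BJ)/def2-SVP, the gas phase, with a barrier measured from the separated molecules. There the calculation finds a barrier of 17.3 kcal/mol at B3LYP-D3(BJ)/def2-SVP in the gas phase, in electronic energy, above the separated molecules. The balance of the step is a -12.9 kcal/mol reaction energy at B3LYP-D3(BJ)/def2-SVP in the gas phase, in electronic energy, between the separate, relaxed molecules of the two sides.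

The next two levels differ from the geometry's own level in the basis set alone. What does each of them give? The first brings a barrier of 16.8 kcal/mol at B3LYP-D3(BJ)/6-31G(d)//B3LYP-D3(BJ)/def2-SVP in the gas phase, in electronic energy, above the separated molecules. Its balance for the step is a -10.6 kcal/mol reaction energy at B3LYP-D3(BJ)/6-31G(d)//B3LYP-D3(BJ)/def2-SVP in the gas phase, in electronic energy, between the separate, relaxed molecules of the two sides. In electronic energy in the gas phase, the change from B3LYP-D3(BJ)/def2-SVP to B3LYP-D3(BJ)/6-31G(d)//B3LYP-D3(BJ)/def2-SVP moves the barrier, counted from the separated molecules, by 0.5 kcal/mol: the two values count as about the same.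

The second brings a barrier of 22.7 kcal/mol at B3LYP-D3(BJ)/def2-TZVP//B3LYP-D3(BJ)/def2-SVP in the gas phase, in electronic energy, above the separated molecules. Its balance for the step stands at a -4.5 kcal/mol reaction energy at B3LYP-D3(BJ)/def2-TZVP//B3LYP-D3(BJ)/def2-SVP in the gas phase, in electronic energy, between the separate, relaxed molecules of the two sides. In electronic energy in the gas phase, the change from B3LYP-D3(BJ)/def2-SVP to B3LYP-D3(BJ)/def2-TZVP//B3LYP-D3(BJ)/def2-SVP raises the barrier, counted from the separated molecules, by 5.4 kcal/mol.

One level remains, and it differs from the geometry's own level in both functional and basis set. What does it give for the saddle point and for the two ends of the step? The single point on the saddle point yields a barrier of 24.0 kcal/mol at ωB97X-D/def2-TZVP//B3LYP-D3(BJ)/def2-SVP in the gas phase, in electronic energy, above the separated molecules. For the two ends, the calculation yields a -13.2 kcal/mol reaction energy at ωB97X-D/def2-TZVP//B3LYP-D3(BJ)/def2-SVP in the gas phase, in electronic energy, between the separate, relaxed molecules of the two sides. In electronic energy in the gas phase, the change from B3LYP-D3(BJ)/def2-SVP to ωB97X-D/def2-TZVP//B3LYP-D3(BJ)/def2-SVP raises the barrier, counted from the separated molecules, by 6.7 kcal/mol.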